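The step reads `CCC(=O)C[c:4]1[n:9][n:3][n:5](C)[n:7]1>>CCC(=O)C[C:4]#[N+:7][N-:5]C.[N:9]#[N:3]`. On the left, C4 belongs to a five-membered ring of one carbon and four nitrogens, and it carries a methylene group that leads to a carbonyl group with an ethyl group on its other side. N5 carries a methyl group, while N3, N9 and N7 bear no substituent. N7 is bonded to both C4 and N5. On the right, the side chain and the methyl group remain at the two ends of a chain of three atoms, C4, N7 and N5, with a formal positive charge on N7 and a formal negative charge on N5, and N9 and N3 have left as dinitrogen. C4-N9 breaks and N5-N3 breaks. C4-N7 and N3-N9 are both drawn as triple bonds on the right.

As drawn, from left to right, this step is a loss of dinitrogen from a 2,5-disubstituted tetrazole to a nitrile imine.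

The saddle point of this step and the minima on both sides were optimised at B3LYP-D3(BJ)/def2-SVP in the gas phase, and every other level named below is a single point on those structures. How high does the saddle point stand above the reactant, and what reaction energy separates the two sides? How far do these two numbers differ from one level to the next? Energies are given in electronic energy at B3LYP-D3(BJ)/def2-SVP in the gas phase, unless something else is named, and a barrier is counted from the reactant at its lowest located minimum.

At the level of the optimisation, the calculation finds a barrier of 44.2 kcal/mol in electronic energy above the reactant at its lowest located minimum at B3LYP-D3(BJ)/def2-SVP in the gas phase. For the step as a whole, the same level yields a 27.8 kcal/mol reaction energy in electronic energy between the separate, relaxed molecules of the two sides at B3LYP-D3(BJ)/def2-SVP in the gas phase.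

The next single point uses B3LYP/def2-SVP. This calculation returns a barrier of 44.7 kcal/mol in electronic energy above the reactant at its lowest located minimum at B3LYP/def2-SVP//B3LYP-D3(BJ)/def2-SVP in the gas phase. The two sides are separated by a 24.5 kcal/mol reaction energy in electronic energy between the separate, relaxed molecules of the two sides at B3LYP/def2-SVP//B3LYP-D3(BJ)/def2-SVP in the gas phase. Going from B3LYP-D3(BJ)/def2-SVP to B3LYP/def2-SVP//B3LYP-D3(BJ)/def2-SVP, in electronic energy in the gas phase, moves the barrier, counted from the reactant at its lowest located minimum, by 0.5 kcal/mol, which counts as about the same.

The other single point uses M06-2X/def2-TZVP, a level with a different functional and a different basis set. That calculation delivers a barrier of 50.8 kcal/mol in electronic energy above the reactant at its lowest located minimum at M06-2X/def2-TZVP//B3LYP-D3(BJ)/def2-SVP in the gas phase. The two sides are here separated by a 25.0 kcal/mol reaction energy in electronic energy between the separate, relaxed molecules of the two sides at M06-2X/def2-TZVP//B3LYP-D3(BJ)/def2-SVP in the gas phase. Going from B3LYP-D3(BJ)/def2-SVP to M06-2X/def2-TZVP//B3LYP-D3(BJ)/def2-SVP, in electronic energy in the gas phase, raises the barrier, counted from the reactant at its lowest located minimum, by 6.6 kcal/mol.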